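For the step `COC(=O)C[C:8](=[O:4])[CH2:2][Si:3](C)(C)C>>COC(=O)C[C:8]([O:4][Si:3](C)(C)C)=[CH2:2]`, what are the two molecules, what changes between them at the labelled atoms, and where does this step stand within its class? Si3-O4 has to be made and Si3-C2 has to be broken. The step drawn here, read from left to right, is a 1,3-shift of a silyl group from carbon to oxygen. The reactant, `COC(=O)C[C:8](=[O:4])[CH2:2][Si:3](C)(C)C`, is a ketone: C8 carries the double bond to O4, and it is bonded on one side to C2 and on the other to a methylene carbon that bears a methyl ester group. C2 is a methylene carbon bonded to Si3, and Si3 carries three methyl groups. The product, `[CH2:2]=[C:8](CC(=O)OC)[O:4][Si:3](C)(C)C`, is a silyl enol ether on the same carbon skeleton: O4 stands between C8 and Si3, and C2 is a terminal methylene end with two hydrogens and no silicon. C2-C8 rises to a double bond. C8-O4 drops to a single bond. The two molecules are isomers, with one molecule on each side and no other partner drawn. Electronic energies in the gas phase are used throughout; each reaction energy is taken between the reactant and the product, each at its lowest located minimum; both levels are run on one set of geometries, from B3LYP-D3(BJ)/def2-SVP. This step's reaction energy reads -9.4 kcal/mol at B3LYP/def2-SVP and -7.7 kcal/mol at B3LYP-D3(BJ)/def2-SVP; the shift is +1.7 kcal/mol. For this class (203 counted steps), the median shift is +1.4 kcal/mol, with eight of ten between +0.2 kcal/mol and +2.8 kcal/mol; this step, one of those counted, lies inside that span. On a further step of the class, the estimate of the reaction energy at B3LYP-D3(BJ)/def2-SVP is the value at B3LYP/def2-SVP plus 1.4 kcal/mol, allowing 1.4 kcal/mol, that span's farthest reach from its median; it is the shift's spread that the margin measures: how near either level comes to the true value is another matter. Applied to this step, the rule turns -9.4 kcal/mol into -8.0 kcal/mol (plus 1.4 kcal/mol), against -7.7 kcal/mol at B3LYP-D3(BJ)/def2-SVP; 0.3 kcal/mol apart, inside the margin.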